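`C[c:8]1o[c:7](N)[c:1](O)[c:2]1N`

Take the bonds that have to be made or changed, C7-C8, C7-C1, C1-C2 and C8-C2, and read them off `C[c:8]1o[c:7](N)[c:1](O)[c:2]1N>>C[C:8]12O[C:7]1(N)[C:1](O)=[C:2]2N`. A class means here the same pattern of bonds that form, break or change their order, between the same elements; its members are steps of two public data sets, computed anew. What do you have on the left? The reactant is a furan with a substituent on every ring carbon. Walk round its five-membered ring and you meet the ring oxygen, C7, C1, C2 and C8, and then the oxygen again. Which groups stand where? C7 bears an amino group, C1 a hydroxyl group, C2 another amino group and C8 a methyl group. C7 and C8 are the two carbons joined to the ring oxygen, and in the reactant they share no bond; C1 and C2 link them along the other side of the ring. Draw the furan with its two double bonds, and C7-C1 and C8-C2 are those double bonds, with C1-C2 as the single bond between them. Which bond is made? C7-C8 forms, joining the two carbons that flank the oxygen. Does anything break outright? No bond is marked as breaking: the oxygen keeps both its ring bonds, and no hydrogen moves. C7-C1 drops to a single bond, C8-C2 drops to a single bond, and C1-C2 rises to a double bond. What do you have on the right? You have a bicyclic molecule with two new rings that share C7-C8: a three-membered ring of C7, C8 and the oxygen, and a four-membered ring of C7, C8, C2 and C1. C7 now bears its amino group, the oxygen, C1 and C8, all by single bonds, and C8 bears its methyl group, the oxygen, C2 and C7 in the same way. C1 and C2 carry the hydroxyl group and the amino group on the new double bond. On geometries from B3LYP-D3(BJ)/def2-SVP throughout: electronic energies in the gas phase, with barriers from the minimum at the reactant end of the path. 77.3 kcal/mol at M06-2X/def2-TZVP, 76.6 kcal/mol at ωB97M-V/def2-TZVP: this step's barrier moves by -0.7 kcal/mol between the two. Over 59 steps of the class, computed alike, that change has a median of -1.2 kcal/mol; its middle eight tenths run from -2.1 kcal/mol to -0.6 kcal/mol: this step lies inside that span. Add the class's median to a barrier at M06-2X/def2-TZVP: in eight of ten or more of these steps the sum lay within 0.9 kcal/mol of the barrier at ωB97M-V/def2-TZVP; on a next step of the class allow for as much. This step's own sum, 76.1 kcal/mol, misses its barrier at ωB97M-V/def2-TZVP by 0.5 kcal/mol: within the allowance; taken as it is, the barrier at M06-2X/def2-TZVP misses that at ωB97M-V/def2-TZVP by 0.7 kcal/mol; this step is itself among the 59 steps counted.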